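Here is the problem as it is set. Take the rearrangement `C=[CH:1][NH:7][C:4](O)=[CH2:3]>>[H]/[N:7]=[C:4](\O)[CH2:3][CH:1]=C`. How high is the barrier above the reactant, and what is the reaction energy? Give both in the following convention. Bond orders (Wiberg, IAO basis) and IAO charges are ours, at B3LYP-D3(BJ)/def2-SVP on the geometries of the RGD1 data set. The saddle point and the energies are that set's own: electronic energies at B3LYP-D3/TZVP in the gas phase, each side as the set optimised it. The set assigned the saddle point to this reaction with a trained classifier, and it reports no path followed from it at a DFT level.

Begin with the drawn structures, as you always do. In the reactant, N7 carries the vinyl carbon C1 and is bonded to C4, which bears a hydroxyl group and a double bond to C3. In the product, C1 sits on C3. So C1-C3 forms and N7-C1 breaks, while N7-C4 rises to a double bond and C4-C3 drops to a single bond. Which atoms make up the ring at the transition state? C1, N7, C4 and C3, a ring of four atoms.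

What would you say about the height without a computer? The forecaster reasoned that a ring this small forces poor overlap on the migrating carbon. It reasoned that the hydroxyl group and the neighbouring vinyl carbon should help a little, and that the barrier would remain large all the same. For the geometry, the forecaster pictured the bridging carbon roughly in the middle between its two partners. It expected both partial bonds to be much stretched, and it thought the forming one would be the longer of the two.

Now the calculation. For the climb it gives a barrier above the reactant that comes to 68.0 kcal/mol. On that height: the blind forecast of 42.0 kcal/mol for the barrier was 26.0 kcal/mol too low. The energy balance between the two sides is a reaction energy of -8.1 kcal/mol. For the way back you have a reverse barrier of 76.1 kcal/mol above the product.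

How tight is the ring? The optimised saddle point shows lengths of 1.82 Å for C1-C3 and 1.62 Å for N7-C1 at the transition state. For the new carbon-carbon contact, the forecast of 2.15 Å for C1-C3 was 0.33 Å too long. The forecast of 2.05 Å for N7-C1 was 0.43 Å too long. How far has each bond come? In shares of bond order, C1-C3 stands at 65% of its change in bond order, and N7-C1 stands at 37% of its change in bond order.

The answer: a barrier of 68.0 kcal/mol above the reactant at B3LYP-D3/TZVP; a reaction energy of -8.1 kcal/mol at B3LYP-D3/TZVP.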